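`CC(C)[C:8]1([N+:7](C)(C)[O-:1])CC[CH2:2]1`

The bonds to make and break are H2-O1, H2-C2 and C8-N7, in the step `CC(C)[C:8]1([N+:7](C)(C)[O-:1])CC[CH2:2]1>>CC(C)[C:8]1=[CH:2]CC1.C[N:7](C)[OH:1]`. As drawn, from left to right, this step is a Cope elimination. The left side is a single molecule, `CC(C)C1([N+](C)(C)[O-])CCC1`: a four-membered carbocycle with an amine oxide group and an isopropyl group on one ring carbon. The right side holds two molecules, the cyclobutene `CC(C)C1=CCC1` and the hydroxylamine `CN(C)O`. In the labelled reactant `CC(C)[C:8]1([N+:7](C)(C)[O-:1])CC[CH2:2]1`, C8-N7 joins the quaternary ring carbon C8, which also carries the isopropyl group, to N7, which also carries two methyl groups and O1. The drawing puts a formal positive charge on N7 and a formal negative charge on O1. C2 is the ring methylene carbon next to C8, and H2 is one of its two hydrogens. On the product side, H2-O1 forms, and O1 becomes the oxygen of a hydroxyl group in `C[N:7](C)[OH:1]`. H2-C2 breaks at the ring methylene, and C8-N7 breaks at the quaternary carbon. C2-C8, drawn single on the left, rises to a double bond in `CC(C)[C:8]1=[CH:2]CC1`, where C2 carries one hydrogen. The formal charges of the left side are absent on the right, and N7 is a neutral amine nitrogen. The two reaction energies told here are taken between the separate, relaxed molecules of the two sides, as the product side's energy less the reactant side's; throughout this class one molecule becomes two; everything here is at B3LYP-D3(BJ)/def2-SVP in the gas phase, the geometries and harmonic frequencies too; each species counts as an ideal gas at 1 atm, 298.15 K; what is called the entropy term is minus the temperature times the change of entropy: plus where entropy is lost, minus where it is gained. This step has an electronic reaction energy of 5.5 kcal/mol; in free energy it stands at -12.9 kcal/mol: a correction of -18.4 kcal/mol. One molecule ends as two, so vibration has turned into free motion: the entropy term alone comes to -15.4 kcal/mol; beside the entropy term stands -3.0 kcal/mol of zero-point energy and thermal enthalpy. Over all 8,900 computed steps in which one molecule becomes two, whatever their class, none larger than 27 non-hydrogen atoms, the corrections have their median at -15.2 kcal/mol; -17.1 kcal/mol to -13.4 kcal/mol holds four in five; where no class is known, the rule by the count of molecules serves: take 15.2 kcal/mol off the electronic reaction energy and keep a margin of 1.9 kcal/mol. The margin is too narrow for some kinds of splitting, though, which take off about 18 kcal/mol. Narrowed to this class (86 counted steps) the median correction is -17.2 kcal/mol and four in five fall between -18.5 kcal/mol and -16.3 kcal/mol; this step lies inside that range. On a further step of the class the estimate of the reaction energy in free energy is its electronic reaction energy less 17.2 kcal/mol, with a margin of 1.3 kcal/mol, and at least four in five of the counted corrections lie that near the median; it is the correction's spread that the margin measures: how accurate the reaction energy is at this level is another matter. On this step the rule by the count of molecules gives -9.7 kcal/mol against -12.9 kcal/mol computed: 3.2 kcal/mol apart, outside the count's margin of 1.9 kcal/mol. With the class known, 5.5 kcal/mol less 17.2 kcal/mol comes to -11.7 kcal/mol, which leaves 1.2 kcal/mol to the computed -12.9 kcal/mol, inside the class's margin of 1.3 kcal/mol; of the two the class's rule lands nearer.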